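`C1COC([C@H:7]([CH:9]=[CH2:5])[O:2][C:1]#[N:4])O1`

Notes to self: allyl cyanate to isocyanate.

Start with what sits on the reacting atoms. C7 is a stereocentre bearing a hydrogen and three groups: the cyanate oxygen O2, a vinyl group built from C9 and C5, and a dioxolane ring. That ring has five members, two of them oxygen, and it joins C7 through the carbon between those two oxygens. O2 carries the cyano group, with C1 triple-bonded to N4. N4 is the terminal atom of the cyanate, and C5 is the methylene end of the vinyl group. So one end of the cyanate and one end of the allyl unit are both free, and they are three atoms along their chains from the O2-C7 link.

The reaction with its labels: `C1COC([C@H:7]([CH:9]=[CH2:5])[O:2][C:1]#[N:4])O1>>C1COC(/[CH:7]=[CH:9]\[CH2:5][N:4]=[C:1]=[O:2])O1`.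

Reading across the arrow, N4-C5 forms and O2-C7 breaks in the same step. These are the one new bond and the one lost bond, and everything else is a change of order. On the cyanate side, C1-O2 rises to a double bond and N4-C1 drops from a triple to a double bond, so the three atoms end up as an isocyanate group on C5. On the carbon side, C9-C5 drops to a single bond and C7-C9 rises to a double bond, so the alkene has moved one carbon along and now stands next to the dioxolane ring. C7 is a stereocentre in the reactant and an alkene carbon in the product, where the double bond is drawn cis, with the dioxolane ring and the C5 methylene on one side.

At the saddle point the reacting atoms form a ring of six atoms: going round, O2, C1, N4, C5, C9, C7.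

How high is the barrier for this shift?

Each number in a solvent rests on single points at the gas-phase geometries, in electronic energy at B3LYP-D3(BJ)/def2-SVP, and is set against the gas phase; the barrier is counted from the minimum at the reactant end of the path; up to 0.5 kcal/mol counts as about the same.

For this shift the calculation gives a barrier of 14.8 kcal/mol in the gas phase.

In acetonitrile the conductor-like model lowers the barrier by 0.4 kcal/mol and SMD lowers it by 0.8 kcal/mol: the first counts as about the same as in the gas phase.

In toluene the conductor-like model lowers the barrier by 0.2 kcal/mol and SMD lowers it by 0.7 kcal/mol: the first counts as about the same as in the gas phase.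

In the conductor-like model the barrier comes out about the same in acetonitrile and in toluene: 0.2 kcal/mol apart.

The charges are IAO charges.

As drawn, O2, C1 and N4 are the oxygen, carbon and nitrogen of the cyanate group and C7, C9 and C5 are the three allyl carbons; at them N4-C5 forms, O2-C7 breaks, C1-O2 and C7-C9 rise to double bonds, N4-C1 drops from a triple to a double bond and C9-C5 drops to a single bond.

At the transition state the labelled atoms bear about as much charge, signs aside, as at the reactant end of the path.

Of every 100 steps computed alike whose labelled atoms bear about as much charge, signs aside, at the transition state, acetonitrile in the conductor-like model lowers the barrier in 54, leaves it about the same in 33 and raises it in 13: this step is one of the 33 with about the same barrier; in SMD acetonitrile lowers this step's barrier.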